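The question: what does the step `Cl[C:6]#[N+:9][O-:2].COC(=O)[C:3](C(F)F)=[O:4]>>COC(=O)[C@@:3]1(C(F)F)[O:2][N:9]=[C:6](Cl)[O:4]1` do to its bonds, and how high is its barrier? In the structures as drawn, C6 carries a chlorine atom and is triply bonded to N9, which holds a formal positive charge, while O2 on N9 holds the formal negative charge. C3 carries the ester group and a difluoromethyl group and is doubly bonded to O4. Partner A is `[O-:2][N+:9]#[C:6]Cl`, which bears O2, C6 and N9, and partner B is `COC(=O)[C:3](=[O:4])C(F)F`, which bears C3 and O4. As drawn, from left to right, this step is a 1,3-dipolar cycloaddition of a nitrile oxide to a carbonyl group. Two bonds form, C6-O4 and O2-C3, and C3, O2, N9, C6 and O4 end up in a ring of five atoms. C6-N9 drops to a double bond, and O4-C3 drops to a single bond.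

By bond order is meant the Wiberg bond order in the IAO basis, by charge the IAO charge, at B3LYP-D3(BJ)/def2-SVP. Which of the two new bonds has come further at the transition state, and where does that point lie between reactant and product? The optimised saddle point has lengths of 2.00 Å for C6-O4 and 2.14 Å for O2-C3 at the transition state. The two new bonds reach a bond order of 0.27 for C6-O4 and a bond order of 0.27 for O2-C3. The bonds already present in the partners stand at a bond order of 2.10 for C6-N9, a bond order of 1.60 for O4-C3 and a bond order of 1.33 for O2-N9. On average the two forming bonds stand at 26% of their change in bond order, and O2-C3 and C6-O4 are about equally far along at the transition state. The saddle point is early, and the path runs in one stage.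

Which partner gives electrons? Partner A has given up 0.13 e of charge at the transition state, and partner B has taken up 0.13 e of charge at the transition state. At C6 the calculation has -0.05 e on C6 at the reactant end of the path and 0.08 e on C6 at the transition state. On the orbital side, the gap from the HOMO of partner B to the LUMO of partner A at B3LYP-D3(BJ)/def2-SVP, 7.3 eV, is larger than the gap from the HOMO of partner A to the LUMO of partner B at B3LYP-D3(BJ)/def2-SVP, 4.4 eV.

The setting, unless another is named: free energy (harmonic, 1 atm), M06-2X/def2-TZVP//B3LYP-D3(BJ)/def2-SVP, the gas phase, with a barrier measured from the complex of the two partners. What does it cost, in electronic energy, to bend each partner into shape? The electronic distortion energy of partner A at B3LYP-D3(BJ)/def2-SVP in the gas phase, 18.6 kcal/mol, is larger than that of partner B, 4.2 kcal/mol. Against that cost stands an electronic interaction energy of -22.8 kcal/mol between the two distorted partners at the transition state at B3LYP-D3(BJ)/def2-SVP in the gas phase.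

How high is the climb from the complex? The calculation gives a barrier of 16.9 kcal/mol above the complex of the two partners, in free energy (harmonic, 1 atm) at M06-2X/def2-TZVP//B3LYP-D3(BJ)/def2-SVP in the gas phase. Where does the step end? For the product `COC(=O)[C@@]1(C(F)F)ON=C(Cl)O1`, the computed profile closes with a -34.6 kcal/mol reaction energy between the minima at the two ends of the path, in free energy (harmonic, 1 atm) at M06-2X/def2-TZVP//B3LYP-D3(BJ)/def2-SVP in the gas phase.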